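`O=[N+]([O-])c1ccc(/[CH:5]=[CH:3]/[CH:4]=[CH:2]\[CH:1]=[CH2:7])cc1`

One bond has to be made: C7-C5 forms and joins the two ends of the triene chain. No bond is broken outright, but the three double bonds of the chain and the two single bonds between them all change places. C7-C1 drops to a single bond, C2-C4 drops to a single bond, and C3-C5 drops to a single bond. In exchange, C1-C2 rises to a double bond and C4-C3 rises to a double bond. The reactant is `O=[N+]([O-])c1ccc(/[CH:5]=[CH:3]/[CH:4]=[CH:2]\[CH:1]=[CH2:7])cc1`, a chain of six carbon atoms that runs from the terminal methylene carbon C7 through C1, C2, C4 and C3 to C5. C5 carries the ring with the nitro group at the position opposite the chain. The product is `O=[N+]([O-])c1ccc([C@@H:5]2[CH2:7][CH:1]=[CH:2][CH:4]=[CH:3]2)cc1`, in which the same six carbon atoms make up a six-membered ring. In that ring C7 is a saturated methylene group, C5 is a saturated carbon that still bears the nitrophenyl group, and two double bonds remain between them. The nitrophenyl group itself is drawn the same on both sides of the arrow.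

Several things are left open by the drawn structures. How many stages does the path have? Where on it does the transition state lie? How high is the barrier? How long is C7-C5 at the points along the way, and how much of a bond is it there?

Two conventions are needed to follow the answers. For the bonding, bond orders are Wiberg bond orders in the IAO basis and charges are IAO charges. For the energies, barriers are counted from the minimum at the reactant end of the path; unless something else is named they are given in electronic energy, in the gas phase, at B3LYP-D3(BJ)/def2-SVP.

As for the form of the path, the path has a single stage. The quantity to watch along it is the distance between the two chain ends C7 and C5, with the bond order that goes with it. On the reactant side of the summit, at 26% of the stretch of the path in which the bonds change the electronic energy at B3LYP-D3(BJ)/def2-SVP in the gas phase is 15.2 kcal/mol above the minimum at the reactant end of the path, with C7-C5 at 2.52 Å (bond order 0.16). The next thing to look for is the summit itself, and the transition state comes at 47% of the stretch of the path in which the bonds change. Measured by the bonds, judged by how far the bond changes have come, the transition state is early. The structure at this place has the two ends nearer to bonding distance: at 47% of the stretch of the path in which the bonds change the electronic energy at B3LYP-D3(BJ)/def2-SVP in the gas phase is 18.8 kcal/mol above the minimum at the reactant end of the path, with C7-C5 at 2.28 Å (bond order 0.39). For the new bond alone, C7-C5 reaches half of its change at 54% of the stretch of the path in which the bonds change.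

How high is the climb? The optimised path yields a barrier of 18.8 kcal/mol in electronic energy above the minimum at the reactant end of the path at B3LYP-D3(BJ)/def2-SVP in the gas phase. A single-point energy on the same geometries gives a barrier of 21.5 kcal/mol in electronic energy above the minimum at the reactant end of the path at ωB97M-V/def2-TZVP//B3LYP-D3(BJ)/def2-SVP in the gas phase.

What remains is the product side, where the ring is closed and C7 and C5 have become saturated carbon atoms. At the end of the stretch the same two atoms are looked at once again: at 100% of the stretch of the path in which the bonds change the electronic energy at B3LYP-D3(BJ)/def2-SVP in the gas phase is 5.6 kcal/mol below the minimum at the reactant end of the path, with C7-C5 at 1.69 Å (bond order 0.93).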